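`F[C:2](/[CH:1]=[CH:8]/CCCC[CH:3]=[CH2:6])=[CH2:9]`

In the reactant, fluorine sits on C2, one of the reacting carbons. C2 also carries C9, a methylene end joined to it by a double bond, and it is singly bonded to C1, which is doubly bonded to C8. From C8 a chain of four methylene groups runs to C3, and C3 is doubly bonded to C6, a second methylene end. The step as drawn is `F[C:2](/[CH:1]=[CH:8]/CCCC[CH:3]=[CH2:6])=[CH2:9]>>F[C:2]1=[CH:1][C@@H:8]2CCCC[C@@H:3]2[CH2:6][CH2:9]1`. The step drawn here, read from left to right, is an intramolecular Diels-Alder reaction. Two bonds form, C8-C3 and C9-C6. In the drawn structures, C1-C2 rises to a double bond, while C8-C1, C2-C9 and C3-C6 each drop to a single bond. The drawn product has two six-membered rings that share one bond, and fluorine stays on its carbon.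

The forecaster judged that neither partner was strongly activated. It reasoned that the four-carbon chain would have to bring the partners together. The forecaster expected a barrier typical of an unactivated reaction of this kind. The forecaster reasoned that the chain would draw C8 and C3 towards each other first, while C9 and C6 would have to swing into place as free outer termini. The forecaster thought that fluorine on C2 would diminish reactivity at C9 relative to C8, which is probably mistaken, since π donation from fluorine tends to make C9 the more nucleophilic end of the diene. It concluded that C8-C3 would change before C9-C6. The forecaster expected a central transition state because neither partner would be strongly polarized. The path should run in a single stage, with no intermediate.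

For the calculation, what follows is electronic energy at B3LYP-D3(BJ)/def2-SVP in the gas phase, with each barrier counted from the minimum at the reactant end of the path, wherever nothing else is named, and bond orders are Wiberg bond orders in the IAO basis. Start with the two forming bonds, C8-C3 and C9-C6. At 4% of the stretch of the path in which the bonds change, the electronic energy at B3LYP-D3(BJ)/def2-SVP in the gas phase is 11.0 kcal/mol above the minimum at the reactant end of the path, with C8-C3 at 2.69 Å (bond order 0.05), C9-C6 at 2.69 Å (0.06).

Where does the transition state lie? The transition state comes at 46% of the stretch of the path in which the bonds change. The blind forecast that the transition state would be central does not hold: the two forming bonds have made 36% of their change in bond order at the transition state, on average: by that measure (under 40% early, over 60% late) it is early; where it lies on the way, in per cent of the stretch, is another measure.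

How high is the barrier? The calculation gives a 28.2 kcal/mol barrier at ωB97M-V/def2-TZVP//B3LYP-D3(BJ)/def2-SVP in the gas phase, in electronic energy, above the minimum at the reactant end of the path. The profile along the path itself carries a 21.9 kcal/mol barrier at B3LYP-D3(BJ)/def2-SVP in the gas phase, in electronic energy, above the minimum at the reactant end of the path. The blind forecast of 24.0 kcal/mol for the barrier in electronic energy above the minimum at the reactant end of the path at B3LYP-D3(BJ)/def2-SVP in the gas phase came out 2.1 kcal/mol too high.

Do C8-C3 and C9-C6 change together or one after the other? C8-C3 has made half of its change by 56% of the stretch of the path in which the bonds change, and C9-C6 has made half of its change by 52% of that stretch. The blind forecast that C8-C3 would change before C9-C6 along the path stays open: the calculation does not settle it. Regarding the overall course, the forecast that the path would run in one stage holds: the path has a single stage.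

Return now to C8-C3 and C9-C6. At 98% of the stretch of the path in which the bonds change, the electronic energy at B3LYP-D3(BJ)/def2-SVP in the gas phase is 19.3 kcal/mol below the minimum at the reactant end of the path, with C8-C3 at 1.76 Å (bond order 0.91), C9-C6 at 1.63 Å (0.96). At 98% of that stretch the path is not yet at its end: the energy there lies 18.9 kcal/mol above the minimum at the product end of the path. The step has a -38.2 kcal/mol reaction energy at B3LYP-D3(BJ)/def2-SVP in the gas phase, in electronic energy, between the minima at the two ends of the path.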